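In `[CH2:7]=[CH:1][CH2:3][O:5][CH-:9][c:6]1c(F)c(F)c(F)c(F)c1F` the formal negative charge sits on C9, which carries one hydrogen, the pentafluorophenyl ring through C6, and the ether oxygen O5. O5 is bonded to C3, the methylene carbon of an allyl group; C3 is bonded to C1, and C1 is double-bonded to the terminal methylene C7. In `[CH2:3]=[CH:1][CH2:7][C@@H:9]([O-:5])[c:6]1c(F)c(F)c(F)c(F)c1F` the charge stands on O5, and C9 is bonded to C7. C7-C9 forms and C3-O5 breaks, while C1-C3 rises to a double bond and C7-C1 drops to a single bond. The allyl unit is thus joined to C9 through its other end.

Consider a forecast made from the structures alone. The forecaster reasoned that the ring would spread the charge of C9 and make that carbon less eager to attack C7, which should push the barrier up. One would expect the unsubstituted end at C7 to be open to attack. The forecaster concluded that the step should be easy, and that the stabilised charge should still cost something. The forecaster reasoned that a carbon-oxygen single bond would be traded for a carbon-carbon single bond. It reasoned that the charge would sit better on O5 than on C9 and that the neighbouring ring should help further. One would therefore expect the step to be clearly downhill.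

From here on, unless something else is named, an energy here is an electronic energy at ωB97M-V/def2-TZVP on geometries from B3LYP-D3(BJ)/def2-SVP in the gas phase, and a barrier is counted from the reactant at its lowest located minimum. For the saddle point of this step, the calculation finds a barrier of 13.8 kcal/mol in electronic energy above the reactant at its lowest located minimum at ωB97M-V/def2-TZVP//B3LYP-D3(BJ)/def2-SVP in the gas phase. The blind forecast of 15.0 kcal/mol for the barrier in electronic energy above the reactant at its lowest located minimum at ωB97M-V/def2-TZVP//B3LYP-D3(BJ)/def2-SVP in the gas phase came out 1.2 kcal/mol too high, which counts as a hit.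

Zero-point energy comes in next, with a barrier of 12.7 kcal/mol in electronic energy with zero-point energy above the reactant at its lowest located minimum at ωB97M-V/def2-TZVP//B3LYP-D3(BJ)/def2-SVP in the gas phase. Enthalpy brings a barrier of 12.3 kcal/mol in enthalpy above the reactant at its lowest located minimum at ωB97M-V/def2-TZVP//B3LYP-D3(BJ)/def2-SVP in the gas phase. The harmonic treatment of free energy yields a barrier of 13.7 kcal/mol in free energy (harmonic, 1 atm) above the reactant at its lowest located minimum at ωB97M-V/def2-TZVP//B3LYP-D3(BJ)/def2-SVP in the gas phase. Under the other standard state it stands at a barrier of 13.7 kcal/mol in free energy (harmonic, 1 M) above the reactant at its lowest located minimum at ωB97M-V/def2-TZVP//B3LYP-D3(BJ)/def2-SVP in the gas phase.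

The treatment of low modes after Grimme places the entropy of each vibration between that of a harmonic oscillator and that of a free rotor, nearer the rotor the softer the vibration, while zero-point energy and enthalpy stay harmonic. With it the calculation has a barrier of 13.3 kcal/mol in free energy (low modes after Grimme, 1 atm) above the reactant at its lowest located minimum at ωB97M-V/def2-TZVP//B3LYP-D3(BJ)/def2-SVP in the gas phase. The other standard state goes with a barrier of 13.3 kcal/mol in free energy (low modes after Grimme, 1 M) above the reactant at its lowest located minimum at ωB97M-V/def2-TZVP//B3LYP-D3(BJ)/def2-SVP in the gas phase.

The minimum at the reactant end of the path is a second starting point, and counting from it yields a barrier of 13.6 kcal/mol in electronic energy above the minimum at the reactant end of the path at ωB97M-V/def2-TZVP//B3LYP-D3(BJ)/def2-SVP in the gas phase.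

For the whole step, the computed figure is a reaction energy of -19.8 kcal/mol in electronic energy between the separate, relaxed molecules of the two sides at ωB97M-V/def2-TZVP//B3LYP-D3(BJ)/def2-SVP in the gas phase. The blind forecast of -27.0 kcal/mol for the reaction energy in electronic energy between the separate, relaxed molecules of the two sides at ωB97M-V/def2-TZVP//B3LYP-D3(BJ)/def2-SVP in the gas phase came out 7.2 kcal/mol too low.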